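Take the reactant end of the path, before any bond has started to change, where two separate molecules are drawn. As drawn, the reaction is `CC(=O)[N-:1][N+:4](C)=[CH2:2].C[C:5](C#N)=[CH2:6]>>CC(=O)[N:1]1[N:4](C)[CH2:2][C@@:5](C)(C#N)[CH2:6]1`. As drawn, from left to right, this step is a 1,3-dipolar cycloaddition of an azomethine imine to an alkene.

The reacting atoms of the left-hand partner are N1, N4 and C2. N1 carries the formal negative charge and bears an acetyl group, whose carbonyl carbon is bonded directly to it. N4 carries the formal positive charge and bears a methyl group; it is joined to N1 by a single bond and to C2 by a double bond. C2 is a methylene end, with two hydrogens and no other substituent.

The reacting atoms of the alkene are C5 and C6, joined by a double bond. C5 bears a methyl group and a cyano group and has no hydrogen. C6 is a methylene end, again with two hydrogens.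

Two bonds form between the partners. C2-C5 is a new bond, from the methylene end of the left-hand partner to the carbon that bears the methyl and cyano groups. N1-C6 is a new bond, from the acetyl-bearing nitrogen to the methylene end of the alkene. No bond is drawn as breaking. C2-N4 drops to a single bond, and C5-C6 drops to a single bond. The formal charges on N1 and N4 are gone in the product, which is drawn neutral.

The product holds a five-membered ring of two nitrogens and three carbons, which runs N1, N4, C2, C5, C6 and back to N1. The acetyl group stays on N1 and the methyl group on N4. C2 and C6 are now ring methylene groups on either side of C5. C5 has four carbon neighbours: C2, C6, the methyl carbon and the cyano carbon. It is drawn with one configuration.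

The saddle point of this path has the endo shape, and the path was traced from it down to both ends. How far have C2-C5 and N1-C6 come at that saddle point?

At B3LYP-D3(BJ)/def2-SVP in the gas phase: electronic energies, counted from the complex of the two partners; a bond's progress is the share made of its change in Wiberg bond order between the path's two ends. 7.0 kcal/mol up to the saddle point, -35.0 kcal/mol from end to end of the path. The saddle point in numbers: C2-C5 2.37 Å (bond order 0.26) and N1-C6 2.10 Å (bond order 0.38). The 120 steps of its class, computed alike, have a median of 31% for how far the two forming bonds have come at the saddle point, and eight of ten lie between 27% and 34%; here it is 32% on the mean: this step lies inside that span. Up to a reaction energy of -37.5 kcal/mol, their median, these steps make up the more downhill half, with saddle points at a median of 31%; the other half at 32%: in this class the two halves do not part clearly; this step is of the less downhill half. Beside two other classes computed alike, from the most downhill on, each with its median reaction energy and the median of how far the bonds have come at its saddle points: this step's class, 120 steps: -37.5 kcal/mol, 31%; a hetero-Diels-Alder reaction of a heterodiene with an alkene, 165 steps: -29.0 kcal/mol, 35%; an electrocyclic ring opening of a cyclobutenone to a vinylketene, 632 steps: -1.5 kcal/mol, 59%.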